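Before trusting any barrier for this step, look at what the drawing alone tells. In `C[CH:7](O)[C:8](C)(C)[N:2]=[O:1]` the nitroso group, N2 doubly bonded to O1, hangs on C8, a carbon that also carries two methyl groups. Its remaining neighbour is C7, which bears a hydroxyl group, a methyl group and one hydrogen. In `C[C@@H:7](O)[N+:2]([O-:1])=[C:8](C)C` the atoms are joined in another way. C7 now sits on N2, so C7-N2 forms. C7 is no longer attached to C8, so C8-C7 breaks. C8-N2 rises to a double bond, and N2-O1 drops to a single bond, with a formal positive charge on N2 and a formal negative charge on O1. The carbon with the hydroxyl group has therefore moved from C8 to the neighbouring N2. At the saddle point C7, C8 and N2 make up a three-membered ring of reacting atoms, while N2-O1 lies outside that ring.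

What must be fixed before a number means anything? The convention: energies are given in electronic energy at B3LYP-D3(BJ)/def2-SVP in the gas phase, unless something else is named, and a barrier is counted from the minimum at the reactant end of the path. The saddle point and the minima on both sides of it were optimised at B3LYP-D3(BJ)/def2-SVP, and every other level named below is a single point on those structures.

How far does the barrier of this one step depend on the level that is asked? What does the dispersion term alone contribute? What does each of the two triple-zeta levels do?

Take the dispersion term as the opening check: at B3LYP-D3(BJ)/def2-SVP, in electronic energy, the D3(BJ) dispersion term moves the barrier, counted from the minimum at the reactant end of the path, by 0.4 kcal/mol, which counts as about the same. Next comes the change of level to the Minnesota one: going from B3LYP-D3(BJ)/def2-SVP to M06-2X/def2-TZVP//B3LYP-D3(BJ)/def2-SVP, in electronic energy in the gas phase, raises the barrier, counted from the minimum at the reactant end of the path, by 8.3 kcal/mol. The same question goes to the remaining level, and there going from B3LYP-D3(BJ)/def2-SVP to ωB97M-V/def2-TZVP//B3LYP-D3(BJ)/def2-SVP, in electronic energy in the gas phase, raises the barrier, counted from the minimum at the reactant end of the path, by 8.7 kcal/mol.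

With the shifts known, how high is the climb itself in each case? In the same order of levels, the barrier in electronic energy above the minimum at the reactant end of the path in the gas phase, always with the saddle point and the minima on both sides as optimised at B3LYP-D3(BJ)/def2-SVP, comes to 37.2 kcal/mol at B3LYP-D3(BJ)/def2-SVP, 36.8 kcal/mol at B3LYP/def2-SVP, 45.5 kcal/mol at M06-2X/def2-TZVP and 45.9 kcal/mol at ωB97M-V/def2-TZVP.

One question is left: where does the product end of the path lie at each level? At the geometry's own level the calculation finds a reaction energy of -13.7 kcal/mol in electronic energy between the minima at the two ends of the path at B3LYP-D3(BJ)/def2-SVP in the gas phase. With the dispersion term left out there is a reaction energy of -15.0 kcal/mol in electronic energy between the minima at the two ends of the path at B3LYP/def2-SVP//B3LYP-D3(BJ)/def2-SVP in the gas phase. The single points on the same structures yield a reaction energy of -10.2 kcal/mol in electronic energy between the minima at the two ends of the path at M06-2X/def2-TZVP//B3LYP-D3(BJ)/def2-SVP in the gas phase. The remaining level returns a reaction energy of -8.7 kcal/mol in electronic energy between the minima at the two ends of the path at ωB97M-V/def2-TZVP//B3LYP-D3(BJ)/def2-SVP in the gas phase.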